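The 2-chlorophenyl member: `[BH3-:7][NH3+:6].Clc1ccccc1[CH:8]=[O:2]>>[BH2:7][NH2:6].Clc1ccccc1[CH2:8][OH:2]`. The 3-fluorophenyl member: `[BH3-:7][NH3+:6].Fc1cccc([CH:8]=[O:2])c1>>[BH2:7][NH2:6].Fc1cccc([CH2:8][OH:2])c1`. As drawn, from left to right, either reaction is a transfer of two hydrogens from an amine borane to a carbonyl group.

One thing differs between the two structures: the group on C8. The 2-chlorophenyl member has chlorine on the ring carbon right beside the ring carbon that holds C8; the 3-fluorophenyl member has fluorine one ring position further round. Neither halogen sits on a reacting atom or next to one: both are further off, out on the ring. The other reactant is the same amine borane in both members, drawn with a formal minus on boron B7 and a formal plus on nitrogen N6, the two joined by the B7-N6 bond. The carbonyl partner is an aldehyde: C8 is double-bonded to O2 and carries one hydrogen besides the ring. The bond changes are the same for both members. Two bonds form and two break. H6-N6 breaks and H6-O2 forms. B7-H7 breaks and H7-C8 forms. C8-O2 drops to a single bond. One product is a primary alcohol: C8 holds the former H7, its original hydrogen, the ring and O2, and O2 holds the former H6. The other is a neutral boron-nitrogen molecule with two hydrogens on B7 and two on N6.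

The energies at both levels rest on the geometries optimised at B3LYP-D3(BJ)/def2-SVP; two barriers that lie 1.0 kcal/mol or less apart count as too close to call; the kind of energy and the medium stay the same throughout: electronic energy, in the gas phase; for either member a barrier is the height above the separated molecules. At M06-2X/def2-TZVP the barrier is 2.2 kcal/mol for the 2-chlorophenyl member and 3.9 kcal/mol for the 3-fluorophenyl member; the gap is 1.7 kcal/mol, and the lower barrier is the 2-chlorophenyl member's. At ωB97M-V/def2-TZVP the calculation gives 4.3 kcal/mol for the 2-chlorophenyl member and 6.1 kcal/mol for the 3-fluorophenyl member: the two lie 1.8 kcal/mol apart, and the 2-chlorophenyl member has the lower barrier. The change from M06-2X/def2-TZVP to ωB97M-V/def2-TZVP moves the 2-chlorophenyl member's barrier by +2.1 kcal/mol and the 3-fluorophenyl member's by +2.2 kcal/mol; with its sign, as the 3-fluorophenyl member's barrier less the 2-chlorophenyl member's, the gap reads +1.7 kcal/mol and then +1.8 kcal/mol: a move of 0.1 kcal/mol. Taking the counted pairs of the class together, 85 pairs of 88 reactions, the same change of level moves a barrier by 1.9 kcal/mol in the median and a pair's gap by 0.2 kcal/mol, sizes without sign; eight of ten gaps move by 0.3 kcal/mol or less; among the 49 pairs with a called gap at M06-2X/def2-TZVP the order is the same at ωB97M-V/def2-TZVP for 48, the other way round for none and too close to call for 1; this pair is one of those counted. Where a further pair of the class comes in, what the gap is at M06-2X/def2-TZVP serves as the estimate at ωB97M-V/def2-TZVP, and eight of ten stay within 0.3 kcal/mol of that; against a gap's 0.2 kcal/mol, a barrier's own median move is 1.9 kcal/mol: twice as much or more; these numbers are on the change of level alone, not on how true either level is. The gap of this pair moves by 0.1 kcal/mol, which lies within the 0.3 kcal/mol that covers eight cases of ten; the 2-chlorophenyl member has the lower barrier at M06-2X/def2-TZVP and at ωB97M-V/def2-TZVP alike: the order holds.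

How often such an estimate holds was counted on some computed cases of the class; for further cases it may hold less often.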